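`COC/[C:1](=[C:4](\C)[CH-:8][N+:5]#[C:3]C)[CH3:9]`

At the reactant end of the path, H9 is one of the three hydrogens of the methyl group whose carbon is C9. That methyl group stands on C1, and C1 also carries a methoxymethyl group and a double bond to C4. C4 bears a second methyl group and is joined to C8, a carbon with a formal negative charge. C8 is bonded to N5, which has a formal positive charge and a triple bond to C3, and C3 carries the third methyl group. The chain C9, C1, C4, C8, N5, C3 therefore has six atoms, with C9 and C3 at its two ends.

The reaction as drawn is `COC/[C:1](=[C:4](\C)[CH-:8][N+:5]#[C:3]C)[CH3:9]>>COC[C:1](/[C:4](C)=[CH:8]\[N:5]=[CH:3]\C)=[CH2:9]`. As drawn, from left to right, this step is a [1,6] shift of hydrogen from a methyl group, cis to the dipole on the far carbon of the vinyl group, to the nitrile carbon of a C-vinyl nitrile ylide, giving a 2-azatriene.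

Reading the two sides against each other, H9-C3 forms and H9-C9 breaks. C9-C1 rises to a double bond, C4-C8 rises to a double bond, and C1-C4 drops to a single bond. On the right-hand side no atom has a formal charge: C9 is a methylene end, N5 has a double bond to C3, and C3 holds the former H9 and its methyl group. The methoxymethyl group and the methyl groups on C4 and C3 gain and lose no bond as drawn.

The drawing fixes the connections and leaves the energies and distances open. What follows is electronic energy at B3LYP-D3(BJ)/def2-SVP in the gas phase, with each barrier counted from the minimum at the reactant end of the path, wherever nothing else is named. Throughout, charges are IAO charges and bond orders are Wiberg bond orders in the IAO basis.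

How far does H9 stand from C3, and how far from C9, at a point on the way up? For these atoms, at 26% of the stretch of the path in which the bonds change, the electronic energy at B3LYP-D3(BJ)/def2-SVP in the gas phase is 5.3 kcal/mol above the minimum at the reactant end of the path, with H9-C3 at 1.87 Å (bond order 0.10), H9-C9 at 1.13 Å (0.84).

Where does the transition state lie? The transition state lies at 56% of the stretch of the path in which the bonds change.

How high does that saddle point stand? The calculation gives an 8.3 kcal/mol barrier at B3LYP-D3(BJ)/def2-SVP in the gas phase, in electronic energy, above the minimum at the reactant end of the path. Beside it stands a 12.2 kcal/mol barrier at ωB97M-V/def2-TZVP//B3LYP-D3(BJ)/def2-SVP in the gas phase, in electronic energy, above the minimum at the reactant end of the path.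

Is this transition state early or late? Early or late is judged here by the bond orders: on average the two forming and breaking bonds have come 39% of their way at the transition state (early under 40%, late over 60%), which makes it early; the place on the way, in per cent of the stretch, is a second measure. Along the path the bonds change in one stage.

The atoms to look at next are again H9, C3 and C9. Then, for these three, at 96% of the stretch of the path in which the bonds change, the electronic energy at B3LYP-D3(BJ)/def2-SVP in the gas phase is 8.1 kcal/mol below the minimum at the reactant end of the path, with H9-C3 at 1.11 Å (bond order 0.86), H9-C9 at 1.98 Å (0.05).

The path goes on beyond the point at 96% of that stretch: the energy there is still 13.5 kcal/mol above the minimum at the product end of the path. The calculation finds a -21.6 kcal/mol reaction energy at B3LYP-D3(BJ)/def2-SVP in the gas phase, in electronic energy, between the minima at the two ends of the path.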